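`C[C:9]1(C)[O:5][CH:2]=[C:3]1C(=O)C(F)(F)F>>C[C:9](C)=[C:3](C(=O)C(F)(F)F)[CH:2]=[O:5]`

`COC(=O)c1ccc([C:3]2=[CH:2][O:5][C:9]2(C)C)cc1>>COC(=O)c1ccc([C:3]([CH:2]=[O:5])=[C:9](C)C)cc1`

As drawn, from left to right, either reaction is a four-electron ring opening of a 2H-oxete.

The single change between the two structures is the group on C3: the trifluoroacetyl member has a trifluoroacetyl group there, and the 4-(methoxycarbonyl)phenyl member has a 4-(methoxycarbonyl)phenyl group. Everything else in the two starting molecules is the same. Each one is built on a four-membered ring of one oxygen and three carbons, with one carbon-carbon double bond in the ring. Going round it, O5 is bonded to C2, C2 carries one hydrogen and is double-bonded to C3, C3 is joined to C9, and C9 carries two methyl groups and closes back onto O5.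

In both reactions O5-C9 breaks and the ring opens. C2-C3 drops to a single bond, O5-C2 rises to a double bond, and C3-C9 rises to a double bond. The changed group sits on C3, directly next to C9, which is one end of the bond that breaks. C3 keeps its three neighbours throughout. The trifluoroacetyl group is attached to C3 through its carbonyl carbon. The 4-(methoxycarbonyl)phenyl group is attached through a benzene ring carbon, with the ester group further off at the para position.

The products are open-chain. C2 and O5 form an aldehyde group on C3, and both methyl groups stand on C9 at the end of the new carbon-carbon double bond. In the trifluoroacetyl member, C3 of the product carries a ketone and an aldehyde. In the 4-(methoxycarbonyl)phenyl member, it carries the benzene ring and an aldehyde, with the ester group untouched.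

For either member a barrier is the height above the reactant at its lowest located minimum; each structure is optimised at B3LYP-D3(BJ)/def2-SVP, and the harmonic frequencies are computed on it at the same level; gaps of 1.0 kcal/mol or less are left uncalled; every barrier below is computed at B3LYP-D3(BJ)/def2-SVP in the gas phase; the free energies are for 298.15 K, each molecule taken as an ideal gas at 1 atm.

The trifluoroacetyl member comes to a barrier of 18.9 kcal/mol in electronic energy, the 4-(methoxycarbonyl)phenyl member to one of 24.0 kcal/mol, a gap of 5.1 kcal/mol with the trifluoroacetyl member as the lower.

For the trifluoroacetyl member the barrier in free energy is 17.2 kcal/mol, for the 4-(methoxycarbonyl)phenyl member it is 22.2 kcal/mol; the gap is 5.0 kcal/mol, and the lower barrier is the trifluoroacetyl member's.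

With the change of the kind of energy the trifluoroacetyl member's barrier moves by -1.7 kcal/mol and the 4-(methoxycarbonyl)phenyl member's by -1.8 kcal/mol; taken as the 4-(methoxycarbonyl)phenyl member's barrier less the trifluoroacetyl member's, the gap is +5.1 kcal/mol in electronic energy and +5.0 kcal/mol in free energy, a move of 0.1 kcal/mol.

Among 368 counted pairs that 264 reactions of the class form, the sizes of the moves have these medians: 1.9 kcal/mol for a barrier, 0.4 kcal/mol for a gap; for eight of ten gaps the move is 1.0 kcal/mol or less; of the 296 pairs whose gap is called in electronic energy, the order is kept in free energy by 282, turned round by none and too close to call for 14; the count holds this pair too.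

Should a further pair of this class come up, the gap in free energy is usually found within 1.0 kcal/mol of the gap in electronic energy; a barrier by itself moves by 1.9 kcal/mol in the median, at least twice as far as a gap (0.4 kcal/mol); how true the harmonic treatment is lies outside these numbers.

This pair's gap moves by 0.1 kcal/mol, within the 1.0 kcal/mol that eight of ten keep; the trifluoroacetyl member has the lower barrier in electronic energy and in free energy alike: the order holds.

How often such an estimate holds was counted on some computed cases of the class; for further cases it may hold less often.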